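`Cl[C:3]([CH:6]=[C:5]=[O:9])=[O:8].FC(F)(F)/[N:4]=[CH:1]/c1ccccc1`

Bonds to make: O8-C1 and C5-N4, two new ones, in `Cl[C:3]([CH:6]=[C:5]=[O:9])=[O:8].FC(F)(F)/[N:4]=[CH:1]/c1ccccc1>>FC(F)(F)[N:4]1[C:5](=[O:9])[CH:6]=[C:3](Cl)[O:8][C@H:1]1c1ccccc1`. Bonds to break outright: none. Everything else is a change of bond order along the atoms that end up in the ring.

Going through the partners atom by atom. The ketene `[O:9]=[C:5]=[CH:6][C:3](=[O:8])Cl` has C5 as its ketene carbon, double to O9 and double to C6. C6 carries one hydrogen and is joined to C3, an acid chloride carbon with its chlorine and its double bond to O8. The imine `FC(F)(F)/[N:4]=[CH:1]/c1ccccc1` has C1, bearing a hydrogen and the phenyl ring, double to N4, and N4 carries the trifluoromethyl group.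

Now the connections. O8, C3, C6 and C5 are a four-atom stretch of the ketene, C1 and N4 are a two-atom stretch of the imine, and O8 joins C1 while N4 joins C5, so the two stretches close on each other. The product `[O:9]=[C:5]1[CH:6]=[C:3](Cl)[O:8][C@@H:1](c2ccccc2)[N:4]1C(F)(F)F` as drawn has a six-membered ring, running N4, C5, C6, C3, O8, C1 and back to N4.

Bookkeeping on the orders, read off the drawings. C1-N4 drops to a single bond. O8-C3 drops to a single bond. C6-C5 drops to a single bond. C3-C6 rises to a double bond. In the product C5, O9 and N4 make up an amide unit, and C1 is bonded to both O8 and N4. C1 also has its hydrogen and its phenyl ring, which makes it a stereocentre, drawn as one configuration. The chlorine stays on C3 as drawn, and the product holds every atom of both reactants.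

How high is the saddle point of this step?

Energies are electronic, at B3LYP-D3(BJ)/def2-SVP; the barrier is counted from the complex of the two partners; each number in a solvent rests on single points at the gas-phase geometries and is set against the gas phase; 0.5 kcal/mol or less counts as about the same. For this step the calculation finds a barrier of 8.0 kcal/mol in the gas phase. The conductor-like model lowers the barrier by 0.8 kcal/mol in acetonitrile and lowers it by 0.5 kcal/mol in toluene: the second counts as about the same as in the gas phase. SMD lowers the barrier by 1.2 kcal/mol in acetonitrile and lowers it by 1.1 kcal/mol in toluene. For toluene SMD leaves the barrier 0.6 kcal/mol below the conductor-like model's, the larger of the two gaps between the models. The charges are IAO charges. The labelled atoms as drawn are C1 and N4 of the imine and O8, C3, C6, C5 and O9 of the ketene: O8-C1 and C5-N4 form, C1-N4 drops to a single bond, O8-C3 drops to a single bond, C6-C5 drops to a single bond, C3-C6 rises to a double bond, and O9 is the oxygen on C5, drawn double on both sides. Signs aside, the labelled atoms bear about as much charge at the transition state as at the reactant end of the path. Of every 100 steps computed alike whose labelled atoms bear about as much charge, signs aside, at the transition state, acetonitrile in the conductor-like model lowers the barrier in 48, leaves it about the same in 35 and raises it in 17: this step is one of the 48 with the lower barrier; in SMD acetonitrile lowers this step's barrier.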